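`N#C[C:7]#[N+:5][O-:3].O=C/[CH:8]=[CH:6]/C(F)(F)F`

Student: My paper quotes one barrier for this cycloaddition; how high is it at the other levels?

Tutor: Begin with the ring of five atoms in which the bonds change at the saddle point: O3, N5, C7, C6 and C8. The first three come from `N#C[C:7]#[N+:5][O-:3]`, where C7 carries a cyano group and O3 bears the formal negative charge next to the positive N5. The other two are the alkene carbons of `O=C/[CH:8]=[CH:6]/C(F)(F)F`, with the aldehyde group on C8 and the trifluoromethyl group on C6. Two bonds form: C7-C6 closes on the carbon side, and O3-C8 closes on the oxygen side. As drawn, C7-N5 drops to a double bond and C6-C8 drops to a single bond. The product is `N#C[C:7]1=[N:5][O:3][C@H:8](C=O)[C@H:6]1C(F)(F)F`. At the saddle point, the aldehyde's carbonyl group is s-cis to the reacting C6-C8 double bond.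

Now to your question. The saddle point and the minima on both sides were optimised at one level, and every other level is a single point on those geometries. What does each of the other levels give for the barrier? What does each give for the reaction energy? By how much does each barrier differ from that of the geometry's own level?

A convention comes before any energy: the level is B3LYP-D3(BJ)/def2-SVP in the gas phase and the energies are given in electronic energy, unless something else is named; a barrier is counted from the separated molecules.

For the barriers, on the geometries optimised at B3LYP-D3(BJ)/def2-SVP, the saddle point's and those of the minima on both sides, the barrier in electronic energy above the separated molecules in the gas phase comes to 8.2 kcal/mol at B3LYP-D3(BJ)/def2-SVP, 12.2 kcal/mol at B3LYP-D3(BJ)/def2-TZVP, 8.4 kcal/mol at PBE0-D3(BJ)/def2-SVP, 12.2 kcal/mol at ωB97M-V/def2-TZVP and 15.5 kcal/mol at ωB97X-D/def2-TZVP.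

The reaction energies take the same order of levels. At the geometry's own level the optimised structures yield a reaction energy in electronic energy between the separate, relaxed molecules of the two sides at B3LYP-D3(BJ)/def2-SVP in the gas phase that comes to -38.4 kcal/mol. With the second basis set comes a reaction energy in electronic energy between the separate, relaxed molecules of the two sides at B3LYP-D3(BJ)/def2-TZVP//B3LYP-D3(BJ)/def2-SVP in the gas phase that comes to -33.3 kcal/mol. Next stands a reaction energy in electronic energy between the separate, relaxed molecules of the two sides at PBE0-D3(BJ)/def2-SVP//B3LYP-D3(BJ)/def2-SVP in the gas phase that comes to -45.6 kcal/mol. Then comes a reaction energy in electronic energy between the separate, relaxed molecules of the two sides at ωB97M-V/def2-TZVP//B3LYP-D3(BJ)/def2-SVP in the gas phase that comes to -48.1 kcal/mol. The remaining single points give a reaction energy in electronic energy between the separate, relaxed molecules of the two sides at ωB97X-D/def2-TZVP//B3LYP-D3(BJ)/def2-SVP in the gas phase that comes to -41.8 kcal/mol.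

Only now the shifts of the barrier, level by level. Set against B3LYP-D3(BJ)/def2-SVP, B3LYP-D3(BJ)/def2-TZVP//B3LYP-D3(BJ)/def2-SVP raises the barrier, counted from the separated molecules, by 4.0 kcal/mol, both in electronic energy in the gas phase. Set against B3LYP-D3(BJ)/def2-SVP, PBE0-D3(BJ)/def2-SVP//B3LYP-D3(BJ)/def2-SVP moves the barrier, counted from the separated molecules, by 0.2 kcal/mol, which counts as about the same, both in electronic energy in the gas phase. Set against B3LYP-D3(BJ)/def2-SVP, ωB97M-V/def2-TZVP//B3LYP-D3(BJ)/def2-SVP raises the barrier, counted from the separated molecules, by 4.1 kcal/mol, both in electronic energy in the gas phase. Set against B3LYP-D3(BJ)/def2-SVP, ωB97X-D/def2-TZVP//B3LYP-D3(BJ)/def2-SVP raises the barrier, counted from the separated molecules, by 7.3 kcal/mol, both in electronic energy in the gas phase.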